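`C[c:7]1[n:8][n:9][n:3](-c2ccc(-c3ccccn3)cc2)[n:5]1`

C7-N8 and N3-N9 are the bonds to look for in this drawing: `C[c:7]1[n:8][n:9][n:3](-c2ccc(-c3ccccn3)cc2)[n:5]1>>C[C:7]#[N+:5][N-:3]c1ccc(-c2ccccn2)cc1.[N:8]#[N:9]`. As drawn, from left to right, this step is a loss of dinitrogen from a 2-substituted tetrazole to a nitrile imine.

The starting material, `C[c:7]1[n:8][n:9][n:3](-c2ccc(-c3ccccn3)cc2)[n:5]1`, is one molecule built on a five-membered ring of one carbon and four nitrogens. Two bonds of that ring break, C7-N8 and N3-N9, and the ring is open on the product side. N8 and N9 are neighbours in the ring, and they leave as a pair. That pair is `[N:8]#[N:9]`, a neutral molecule with N8-N9 drawn as a triple bond and nothing else attached. No bond appears between two atoms that were apart in the starting material. The other product is `C[C:7]#[N+:5][N-:3]c1ccc(-c2ccccn2)cc1`, and its reacting part is an open three-atom chain with N5 in the middle, C7 at one end and N3 at the other. C7-N5 is drawn there as a triple bond. Formal charges appear on this side alone: plus on N5 and minus on N3, while the starting ring is drawn with none. A methyl group sits on C7. N3 carries the aryl group, a benzene ring with a pyridine ring on the carbon para to N3, joined through the pyridine carbon next to the pyridine nitrogen.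

The geometries, the harmonic frequencies and the energies all come from one level, B3LYP-D3(BJ)/def2-SVP in the gas phase; a reaction energy here is the product side's energy less the reactant side's, taken between the separate, relaxed molecules of the two sides; throughout this class one molecule becomes two; 298.15 K, every species an ideal gas at 1 atm. In electronic energy the reaction energy is 21.2 kcal/mol, in free energy 5.0 kcal/mol: this step's correction comes to -16.2 kcal/mol. -13.0 kcal/mol is the entropy term by itself: splitting one molecule into two trades vibration for translation and rotation; beside the entropy term stands -3.2 kcal/mol of zero-point energy and thermal enthalpy. Whatever the class, over 8,144 computed steps in which one molecule becomes two, the largest with 24 non-hydrogen atoms, the median of the corrections is -15.1 kcal/mol and four in five fall between -17.1 kcal/mol and -13.3 kcal/mol; so a step of no known class is estimated by its electronic reaction energy less 15.1 kcal/mol, with 2.0 kcal/mol as the margin. That margin comes from the steps counted, most of which lose a small molecule, and does not hold for every class: many steps that split a molecule take off about 18 kcal/mol. Set apart as this class, 274 counted steps show a median correction of -16.5 kcal/mol, with -17.2 kcal/mol to -15.7 kcal/mol for four in five; this step lies inside that range. For a further step of the class: take 16.5 kcal/mol off its electronic reaction energy to obtain the one in free energy; margin 0.8 kcal/mol, that range's farthest reach from its median; it is the correction's spread that the margin measures: how accurate the reaction energy is at this level is another matter. Here the rule by the count of molecules yields 6.1 kcal/mol and the calculation 5.0 kcal/mol: a gap of 1.1 kcal/mol, inside that rule's margin of 2.0 kcal/mol. The class's rule yields 21.2 kcal/mol less 16.5 kcal/mol, that is 4.7 kcal/mol, and leaves 0.3 kcal/mol to the computed 5.0 kcal/mol: inside the class's margin of 0.8 kcal/mol; on this step the class's rule is the closer of the two.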